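`C/[N:4]=[CH:5]\[C:6](C)=[CH2:9].O=[CH:2]O`

A methyl group sits on N4 and a single hydrogen on its neighbour C5 in the step `C/[N:4]=[CH:5]\[C:6](C)=[CH2:9].O=[CH:2]O>>C[N:4]([C:2](=O)O)[CH:5]=[C:6](C)[CH3:9]`. C6 carries another methyl group and the methylene end C9. On the partner, C2 carries a doubly bonded oxygen, a hydroxyl group and H2.

Which bonds have to change? Setting the two sides against each other, C9-H2 forms, N4-C2 forms and C2-H2 breaks. Along the chain, N4-C5 drops to a single bond, C6-C5 rises to a double bond and C9-C6 drops to a single bond.

Where was this step located? The saddle point and the minima on both sides were optimised at B3LYP-D3(BJ)/def2-SVP in gas phase, and at the saddle point the reacting atoms form a ring of six atoms. Every other level here is a single point on those geometries. The open question is how far the barrier differs from level to level.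

Unless something else is named, an energy here is an electronic energy at B3LYP-D3(BJ)/def2-SVP in the gas phase, and a barrier is counted from the separated molecules. How high is the step at the level of the geometry? The calculation arrives at a barrier of 42.3 kcal/mol in electronic energy above the separated molecules at B3LYP-D3(BJ)/def2-SVP in the gas phase.

What does the next level give, keeping the basis set of the geometry's level? This single point yields a barrier of 48.3 kcal/mol in electronic energy above the separated molecules at B3LYP/def2-SVP//B3LYP-D3(BJ)/def2-SVP in the gas phase. Set against B3LYP-D3(BJ)/def2-SVP, B3LYP/def2-SVP//B3LYP-D3(BJ)/def2-SVP raises the barrier, counted from the separated molecules, by 6.1 kcal/mol, both in electronic energy in the gas phase.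

One level remains, and it differs from the geometry's level in functional and in basis set alike. What barrier does it give? Its single point comes to a barrier of 50.8 kcal/mol in electronic energy above the separated molecules at ωB97M-V/def2-TZVP//B3LYP-D3(BJ)/def2-SVP in the gas phase. Set against B3LYP-D3(BJ)/def2-SVP, ωB97M-V/def2-TZVP//B3LYP-D3(BJ)/def2-SVP raises the barrier, counted from the separated molecules, by 8.5 kcal/mol, both in electronic energy in the gas phase.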